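In the reaction `CO[B:1](OC)[CH2:9]/[CH:6]=[CH:5]\C.FC(F)(F)[CH:8]=[O:2]>>CO[B:1](OC)[O:2][C@H:8](C(F)(F)F)[C@@H:5](C)[CH:6]=[CH2:9]`, two methoxy groups sit on boron B1, and its third substituent is the methylene carbon C9. C9 is joined to C6, C6 carries a double bond to C5, and C5 bears a methyl group; as drawn, that methyl group and C9 stand cis across the double bond. The other molecule is an aldehyde: its carbonyl carbon C8 carries a hydrogen and a trifluoromethyl group, and its carbonyl oxygen is O2.

Comparing the two sides of the arrow, the new carbon-carbon bond starts from C5, at the other end of the three-carbon unit from boron. C5-C8 forms, and O2-C8 drops to a single bond, so C8 becomes a carbon with four different substituents: O2, a hydrogen, the trifluoromethyl group and C5. At the boron end, B1-O2 forms and C9-B1 breaks, and in the product boron carries three oxygens and no carbon. The double bond has shifted as well: C5-C6 drops to a single bond and C6-C9 rises to a double bond, which leaves C9 as the terminal methylene of a vinyl group on C5. C5 also carries four different substituents in the product, so C5 and C8 are its two stereocentres. Two bonds form and one breaks, all in the same step. The atoms involved are B1, C9, C6, C5, C8 and O2, and at the saddle point they form a ring of six atoms, a chair.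

How high is the barrier to this reorganisation? Each number in a solvent rests on single points at the gas-phase geometries, in electronic energy at B3LYP-D3(BJ)/def2-SVP, and is set against the gas phase; the barrier is counted from the complex of the two partners; up to 0.5 kcal/mol counts as about the same. For this step the calculation finds a barrier of 9.8 kcal/mol in the gas phase. The two methoxy groups on B1 and the trifluoromethyl group on C8 stand on the same atoms on both sides of the arrow. With the conductor-like model, acetonitrile lowers the barrier by 0.8 kcal/mol; toluene lowers it by 0.4 kcal/mol: the second counts as about the same as in the gas phase. With SMD, acetonitrile lowers the barrier by 0.6 kcal/mol; toluene lowers it by 0.1 kcal/mol: the second counts as about the same as in the gas phase. Which of the two continuum models is used, the conductor-like one or SMD, moves the barrier by no more than 0.5 kcal/mol for either solvent. By charge is meant the IAO charge. The labelled atoms are, as drawn, boron B1, the carbonyl oxygen O2, the carbonyl carbon C8 and the chain carbons C5, C6 and C9; at them C5-C8 and B1-O2 form, C9-B1 breaks, C6-C9 rises to a double bond, and C5-C6 and O2-C8 drop to single bonds. The labelled atoms bear 0.17 e less charge, whatever its sign, at the transition state than at the reactant end of the path. Take 100 steps computed alike whose labelled atoms bear over 0.10 e less charge, signs aside, at the transition state: acetonitrile in the conductor-like model lowers the barrier in 30 of them, leaves it about the same in 35 and raises it in 35; this step is among the 30 with the lower barrier; in SMD acetonitrile lowers this step's barrier.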